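At the reactant end of the path, every bond of the anion `N#Cc1ccc(-c2ccc3onc(C(=O)[O-])c3c2)cc1` is in place. The reaction as drawn is `N#Cc1ccc(-c2cc[c:5]3c(c2)[c:10]([C:4](=[O:7])[O-:3])[n:2][o:8]3)cc1>>N#Cc1ccc(-c2cc[c:5]([O-:8])c([C:10]#[N:2])c2)cc1.[C:4](=[O:7])=[O:3]`. The step drawn here, read from left to right, is a Kemp decarboxylation, in which a 1,2-benzisoxazole-3-carboxylate loses carbon dioxide as the N-O bond breaks, drawn as one step.

The five-membered ring of the reactant holds O8, N2, C10, C5 and one unlabelled carbon, which it shares with the benzene ring along with C5. O8 is bonded to C5 and to N2, and N2 is bonded to C10. C10 carries the carboxylate carbon C4, which bears O7 and O3, and O3 has the formal negative charge. The benzene ring also carries a cyanophenyl group, and that group is drawn alike on both sides of the arrow.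

Two bonds break as drawn, C4-C10 and N2-O8. C4-C10 joins the carboxylate group to the five-membered ring, and N2-O8 lies inside that ring. Breaking N2-O8 opens the ring, and breaking C4-C10 sets C4 free as a separate molecule. On the right of the arrow, C4 stands with O3 and O7 in carbon dioxide, `O=C=O`. C10 and N2 stand in a cyano group, and O8 sits on C5 with the formal negative charge, in `N#Cc1ccc(-c2ccc([O-])c(C#N)c2)cc1`.

From here on, energies are given in electronic energy at B3LYP-D3(BJ)/ma-def2-SVP (with p functions on hydrogen) in a conductor-like polarizable continuum model of acetonitrile and a barrier is counted from the minimum at the reactant end of the path, unless something else is named; the geometries were optimised in that medium too. Likewise, charges are IAO charges and bond orders are Wiberg bond orders in the IAO basis.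

On the climb, the bonds to look at are C4-C10 and N2-O8: 25% into the stretch of the path in which the bonds change, the electronic energy at B3LYP-D3(BJ)/ma-def2-SVP (with p functions on hydrogen) in a conductor-like polarizable continuum model of acetonitrile stands at 12.7 kcal/mol above the minimum at the reactant end of the path; C4-C10 is 1.61 Å long (bond order 0.79), N2-O8 is 1.76 Å long (0.75).

Do C4-C10 and N2-O8 change together, or one after the other? Along the path N2-O8 changes before C4-C10. In the calculation, N2-O8 is half changed at 43% of the stretch of the path in which the bonds change, and C4-C10 is half changed at 59% of that stretch.

Where does the transition state lie? The transition state comes at 55% of that stretch.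

Is that transition state early or late by the bond orders? Early or late is judged here by the bond orders: on average the two breaking bonds have come 55% of their way at the transition state (early under 40%, late over 60%), which makes it central; the place on the way, in per cent of the stretch, is a second measure.

How high does it stand? The calculation finds a barrier of 19.5 kcal/mol in electronic energy above the minimum at the reactant end of the path at B3LYP-D3(BJ)/ma-def2-SVP (with p functions on hydrogen) in a conductor-like polarizable continuum model of acetonitrile. Beside it stands a barrier of 27.7 kcal/mol in electronic energy above the minimum at the reactant end of the path at ωB97M-V/def2-TZVP//B3LYP-D3(BJ)/ma-def2-SVP (with p functions on hydrogen) in a conductor-like polarizable continuum model of acetonitrile.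

Past the transition state, the atoms to look at are again those of C4-C10 and N2-O8. 99% into the stretch of the path in which the bonds change, the electronic energy at B3LYP-D3(BJ)/ma-def2-SVP (with p functions on hydrogen) in a conductor-like polarizable continuum model of acetonitrile stands at 3.1 kcal/mol above the minimum at the reactant end of the path; C4-C10 is 2.27 Å long (bond order 0.08), N2-O8 is 2.50 Å long (0.04).

From the point at 99% of that stretch the energy has 28.3 kcal/mol yet to fall to the minimum at the product end of the path. The calculation gives a reaction energy that comes to -25.2 kcal/mol in electronic energy between the minima at the two ends of the path at B3LYP-D3(BJ)/ma-def2-SVP (with p functions on hydrogen) in a conductor-like polarizable continuum model of acetonitrile.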